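Drawn with its labels, the case is `CC[C:4]1=[CH:9][CH2:1][C:3](=[O:7])[C@@H:2]1C>>CC/[C:4]([CH:9]=[CH2:1])=[CH:2]\C.[C-:3]#[O+:7]`. The left side is a five-membered ring of C1, C2, C3, C4 and C9. C3 is the ketone carbon, double-bonded to O7, and its two ring neighbours differ: C1 is a methylene group, while C2 carries a methyl group and one hydrogen and is a stereocentre. C2 is also bonded to C4, which carries an ethyl group and a ring double bond to C9. C9 holds one hydrogen and closes the ring through its bond to C1.

Set against the right side, the drawing fixes which bonds change. C1-C3 and C2-C3 break, and C3 leaves with O7 as a separate molecule. C1-C9 rises to a double bond, C4-C2 rises to a double bond, C3-O7 rises to a triple bond, and C9-C4 drops to a single bond. The ethyl group stays on C4, the methyl group stays on C2, and the ring is gone: the remaining carbon skeleton is an open chain with two double bonds. The step drawn here, read from left to right, is a cheletropic loss of carbon monoxide from a cyclic ketone to a diene.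

The saddle point of this step and the minima on both sides were optimised at B3LYP-D3(BJ)/def2-SVP, in the gas phase. Every other level in this discussion is a single point on those geometries. Two questions are open. How far does the barrier of this saddle point differ from level to level? And does the reaction energy differ by the same amounts, or by others?

Unless something else is named, an energy here is an electronic energy at B3LYP-D3(BJ)/def2-SVP in the gas phase, and a barrier is counted from the reactant at its lowest located minimum. Three single points stand beside that level, and the shifts come ahead of the barriers themselves. Of the three, one changes the basis set alone, and going from B3LYP-D3(BJ)/def2-SVP to B3LYP-D3(BJ)/6-31G(d)//B3LYP-D3(BJ)/def2-SVP, in electronic energy in the gas phase, lowers the barrier, counted from the reactant at its lowest located minimum, by 2.0 kcal/mol. Another changes the functional alone, and going from B3LYP-D3(BJ)/def2-SVP to PBE0-D3(BJ)/def2-SVP//B3LYP-D3(BJ)/def2-SVP, in electronic energy in the gas phase, raises the barrier, counted from the reactant at its lowest located minimum, by 7.0 kcal/mol. The remaining one changes both parts of the name, and going from B3LYP-D3(BJ)/def2-SVP to ωB97X-D/6-311+G(d,p)//B3LYP-D3(BJ)/def2-SVP, in electronic energy in the gas phase, raises the barrier, counted from the reactant at its lowest located minimum, by 5.0 kcal/mol.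

Now the barriers themselves, in the same order of levels, with the level of the geometries at the head. The calculation returns a barrier in electronic energy above the reactant at its lowest located minimum at B3LYP-D3(BJ)/def2-SVP in the gas phase that comes to 53.3 kcal/mol. Next comes a barrier in electronic energy above the reactant at its lowest located minimum at B3LYP-D3(BJ)/6-31G(d)//B3LYP-D3(BJ)/def2-SVP in the gas phase that comes to 51.2 kcal/mol. The third entry is a barrier in electronic energy above the reactant at its lowest located minimum at PBE0-D3(BJ)/def2-SVP//B3LYP-D3(BJ)/def2-SVP in the gas phase that comes to 60.3 kcal/mol. The series closes with a barrier in electronic energy above the reactant at its lowest located minimum at ωB97X-D/6-311+G(d,p)//B3LYP-D3(BJ)/def2-SVP in the gas phase that comes to 58.3 kcal/mol.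

Now the reaction energies, in the same order of levels. For the step to `C=C/C(=C/C)CC` and `[C-]#[O+]`, the calculation arrives at a reaction energy in electronic energy between the separate, relaxed molecules of the two sides at B3LYP-D3(BJ)/def2-SVP in the gas phase that comes to 30.0 kcal/mol. Next comes a reaction energy in electronic energy between the separate, relaxed molecules of the two sides at B3LYP-D3(BJ)/6-31G(d)//B3LYP-D3(BJ)/def2-SVP in the gas phase that comes to 29.4 kcal/mol. The third entry is a reaction energy in electronic energy between the separate, relaxed molecules of the two sides at PBE0-D3(BJ)/def2-SVP//B3LYP-D3(BJ)/def2-SVP in the gas phase that comes to 40.3 kcal/mol. The series closes with a reaction energy in electronic energy between the separate, relaxed molecules of the two sides at ωB97X-D/6-311+G(d,p)//B3LYP-D3(BJ)/def2-SVP in the gas phase that comes to 29.4 kcal/mol.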